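`C[N@+:4](c1cccc([N+](=O)[O-])c1)([CH2:3][C:7]#[CH:6])[O-:1]`

Study notes, one step, reading the drawing before anything else. N4 carries four groups: a methyl group, an aryl ring with a nitro group meta to N4, O1, and the methylene carbon C3. N4 has a formal positive charge and O1 a formal negative one. C3 links N4 to the alkyne carbon C7, and C7 is triple-bonded to the terminal carbon C6, which holds one hydrogen. So O1 and C6 both lie within this one molecule, with N4, C3 and C7 between them.

The step as drawn: `C[N@+:4](c1cccc([N+](=O)[O-])c1)([CH2:3][C:7]#[CH:6])[O-:1]>>C[N:4](c1cccc([N+](=O)[O-])c1)[O:1][CH:6]=[C:7]=[CH2:3]`

The step drawn here, read from left to right, is a [2,3] shift of propargylamine N-oxides to O-allenyl hydroxylamines.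

Reading across the arrow, C6-O1 forms and C3-N4 breaks. In the product C7-C3 is drawn as a double bond, and C6-C7 is drawn as a double bond too, so the alkyne has become an allene. The methyl group and the aryl ring stay on N4 throughout.

A note on terms for later: bond orders are Wiberg bond orders in the IAO basis and charges are IAO charges, at B3LYP-D3(BJ)/def2-SVP.

Open questions. How long are the two bonds at the saddle point? Which has come further? Where does the saddle point lie between the two ends? What happens to the charge on O1 and on C3?

The saddle point has a single imaginary frequency of 101i cm-1, and its geometry has 2.64 Å for C6-O1 and 2.05 Å for C3-N4 at the transition state. For scale, the path starts with C3-N4 measuring 1.54 Å at the reactant end of the path. The new bond ends up as C6-O1 measuring 1.39 Å at the product end of the path.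

Now the progress of each bond. C3-N4 stands at 51% of its change in bond order at the transition state, while C6-O1 stands at 12% of its change in bond order. C3-N4 is further along than C6-O1 at the transition state. On average the two forming and breaking bonds stand at 31% of their change in bond order at the transition state, and the transition state is early.

Next, the charges, starting with the oxygen. The reactant has O1 with a charge of -0.68 e at the reactant end of the path, and the saddle point has O1 with a charge of -0.49 e at the transition state. On the carbon that is parting from nitrogen, the reactant has C3 with a charge of -0.16 e at the reactant end of the path, and the saddle point has C3 with a charge of -0.28 e at the transition state.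

That leaves the energy: how high is the climb, and where does the step end? The setting, unless another is named: free energy (low modes after Grimme, 1 atm), ωB97M-V/def2-TZVP//B3LYP-D3(BJ)/def2-SVP, the gas phase, with a barrier measured from the minimum at the reactant end of the path.

The climb comes out as a barrier of 19.4 kcal/mol above the minimum at the reactant end of the path, in free energy (low modes after Grimme, 1 atm) at ωB97M-V/def2-TZVP//B3LYP-D3(BJ)/def2-SVP in the gas phase.

The step closes with a reaction energy that comes to -20.0 kcal/mol between the minima at the two ends of the path, in free energy (low modes after Grimme, 1 atm) at ωB97M-V/def2-TZVP//B3LYP-D3(BJ)/def2-SVP in the gas phase.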